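`CC(=O)C[CH:3](N)[C:8]#[N:1]`

Two bonds carry this step: C3-C8 breaks and C3-N1 forms. In the starting material `CC(=O)C[CH:3](N)[C:8]#[N:1]` the carbon C3 holds an amino group, a methylene that leads on to the methyl ketone, and the cyano group through its carbon C8. In the product `CC(=O)C[CH:3](N)[N+:1]#[C-:8]` the same two-atom unit is attached to C3 through nitrogen. N1 now bears the formal positive charge and the terminal C8 the formal negative one. The ketone, the amino group and the carbon chain are drawn the same on both sides. Nothing is added and nothing leaves, so the unit made of C8 and N1 has to turn round while it stays next to C3. At the saddle point the reacting atoms C3, C8 and N1 form a ring of three atoms.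

The saddle point and the minima on either side of it were optimised at B3LYP-D3(BJ)/def2-SVP. Every other level named below was then applied to those same structures.

For someone planning chemistry around this compound, the practical questions are simple. How high is the barrier to this turnover? What does the product cost relative to the nitrile? And by how much does the answer move when the level of theory is changed while the structures are kept?

A word on conventions comes before the energies: unless something else is named, an energy here is an electronic energy at B3LYP-D3(BJ)/def2-SVP in the gas phase, and a barrier is counted from the minimum at the reactant end of the path.

For the climb to the three-membered arrangement, the calculation gives the barriers side by side: keeping the structures of the saddle point and of the minima on both sides as B3LYP-D3(BJ)/def2-SVP gave them, the barrier in electronic energy above the minimum at the reactant end of the path in the gas phase is 48.4 kcal/mol at B3LYP-D3(BJ)/def2-SVP, 50.0 kcal/mol at B3LYP/def2-SVP and 46.9 kcal/mol at ωB97M-V/def2-TZVP.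

Now the energy difference between the two ends of the path. At the level of the geometries, the calculation gives a reaction energy in electronic energy between the minima at the two ends of the path at B3LYP-D3(BJ)/def2-SVP in the gas phase that comes to 16.0 kcal/mol. Next comes a reaction energy in electronic energy between the minima at the two ends of the path at B3LYP/def2-SVP//B3LYP-D3(BJ)/def2-SVP in the gas phase that comes to 16.2 kcal/mol. The third level gives a reaction energy in electronic energy between the minima at the two ends of the path at ωB97M-V/def2-TZVP//B3LYP-D3(BJ)/def2-SVP in the gas phase that comes to 16.2 kcal/mol.

That leaves the question of how the barrier moves from level to level. According to the calculation, set against B3LYP-D3(BJ)/def2-SVP, B3LYP/def2-SVP//B3LYP-D3(BJ)/def2-SVP raises the barrier, counted from the minimum at the reactant end of the path, by 1.7 kcal/mol, both in electronic energy in the gas phase. For the remaining level, set against B3LYP-D3(BJ)/def2-SVP, ωB97M-V/def2-TZVP//B3LYP-D3(BJ)/def2-SVP lowers the barrier, counted from the minimum at the reactant end of the path, by 1.4 kcal/mol, both in electronic energy in the gas phase.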